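`C[CH2:1][OH:7].C1COC(C[CH:8]=[O:6])O1>>C[CH:1]=[O:7].C1COC(C[CH2:8][OH:6])O1`

`C[CH2:1][OH:7].c1coc(C[CH:8]=[O:6])n1>>C[CH:1]=[O:7].c1coc(C[CH2:8][OH:6])n1`

One class holds both reactions shown: taken from left to right as drawn, either one is an uncatalysed transfer of two hydrogens from an alcohol to a carbonyl group.

Both reactions have ethanol on the left-hand side and acetaldehyde on the right-hand side, and in both the named atoms C1, O7, H1 and H7 belong to ethanol as drawn, while C8 and O6 make up the aldehyde group of the partner. In the 1,3-dioxolan-2-yl member, that partner is an aldehyde whose C8 carries a methylene group bearing a 1,3-dioxolan-2-yl ring, and the right-hand side holds the primary alcohol with that ring. The oxazol-2-yl member has an oxazol-2-yl ring in that position on each side. In both members the right-hand side has two bonds that the left-hand side lacks, H1-C8 and H7-O6, and two bonds are gone, H1-C1 and O7-H7. C1-O7 rises to a double bond, and C8-O6 drops to a single bond. The one group changed is the five-membered ring: two oxygens flank the attachment carbon of the saturated ring in the 1,3-dioxolan-2-yl member, and an oxygen and a nitrogen flank that carbon in the oxazol-2-yl member, whose ring has two double bonds. On both sides of each reaction a single methylene carbon stands between the ring and C8, the reacting atom on that partner.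

Reaction energies are ranked with their signs, the more negative being the lower, and not ranked at 1.0 kcal/mol or less apart; structures are not part of the comparison: reactants and products are the gas-phase ones in both media; right-hand side less left-hand side, taken between the separate, relaxed molecules of the two sides: that is either member's reaction energy; the level B3LYP-D3(BJ)/def2-SVP and electronic energy are common to the four reaction energies.

For the reaction energy in the gas phase the calculation returns -4.6 kcal/mol for the 1,3-dioxolan-2-yl member and -6.8 kcal/mol for the oxazol-2-yl member: the oxazol-2-yl member is lower in reaction energy by 2.2 kcal/mol.

The 1,3-dioxolan-2-yl member has a reaction energy of -3.8 kcal/mol in a conductor-like polarizable continuum model of acetonitrile, the oxazol-2-yl member one of -4.5 kcal/mol; neither is named as the lower, since 0.7 kcal/mol is too close to call.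

On paper, the oxazol-2-yl member's reaction forwards and the 1,3-dioxolan-2-yl member's backwards add up to an exchange, whose energy is the oxazol-2-yl member's reaction energy less the 1,3-dioxolan-2-yl member's.

The shifts from the gas phase to the conductor-like model of acetonitrile are +0.8 kcal/mol (the 1,3-dioxolan-2-yl member) and +2.3 kcal/mol (the oxazol-2-yl member); the difference reads -2.2 kcal/mol in the gas phase and -0.7 kcal/mol in the conductor-like model of acetonitrile and so changes by 1.5 kcal/mol.

For 242 pairs from 215 reactions of the class, a pair's difference changes by a median of 0.5 kcal/mol, against 0.8 kcal/mol for a reaction energy alone, both as sizes; in eight pairs out of ten the change is 1.1 kcal/mol or less; 153 pairs can be ranked in the gas phase, and in the conductor-like model of acetonitrile the ranking is unchanged in 143, reversed in none and lost, as too close, in 10; that count includes this pair.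

Given a further pair from this class, carry the difference in the gas phase over unchanged; eight times out of ten the difference in the conductor-like model of acetonitrile lies within 1.1 kcal/mol of that; in 143 of the 153 ranked pairs the lower member stays the same; one reaction energy alone shifts by 0.8 kcal/mol in the median, more than the 0.5 kcal/mol of a difference but short of double; whether the continuum model is right in itself, these counts do not say.

This pair's own difference changes by 1.5 kcal/mol between the two settings, outside the rule's 1.1 kcal/mol; the ranking that can be given in the gas phase, with the oxazol-2-yl member lower, is too close to call in the conductor-like model of acetonitrile.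

How often such an estimate holds was counted on some computed cases of the class; for further cases it may hold less often.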